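The forecaster could see the drawn structures and the bonds that change, and it could see the level, the medium and what was asked. It could see no number of the calculation. The step as drawn is `CC(C)(C)[N+:7](=[CH2:1])[O-:3].CC(=O)O[CH:9]=[CH2:4]>>CC(=O)O[C@H:9]1[CH2:1][N:7](C(C)(C)C)[O:3][CH2:4]1`. As drawn, from left to right, this step is a 1,3-dipolar cycloaddition of a nitrone to an alkene. Partner A is `[CH2:1]=[N+:7]([O-:3])C(C)(C)C`, which bears C1, O3 and N7, and partner B is `[CH2:4]=[CH:9]OC(C)=O`, which bears C4 and C9.

In partner A, C1 is a methylene end joined to N7, N7 carries the tert-butyl group and a formal positive charge, and O3 carries a formal negative charge. In partner B, C9 carries the acetoxy group through an oxygen atom, while C4 is the unsubstituted methylene end. Two bonds form, C1-C9 and O3-C4. They close a five-membered ring that runs from C9 through C1, N7, O3 and C4 back to C9. C1-N7 drops to a single bond, and C9-C4 drops to a single bond as well. In the drawn product C1 is bonded to N7 and C9, O3 to N7 and C4, and C4 to O3 and C9. The formal charges are gone, N7 keeps the tert-butyl group, and C9 keeps the acetoxy group next to the ring carbon C1.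

The forecaster reasoned that the acetoxy group would act as an oxygen donor, and that the alkene would be the electron-rich partner. It thought that C1 would be the more electrophilic end of the nitrone. The forecaster reasoned that the acetoxy group on C9 would lengthen C1-C9 at the transition state. O3-C4 should be the shorter forming bond, since the oxygen end would be attacking an unsubstituted carbon. The forecaster judged that neither partner was strongly activated, and it inferred its barrier from that judgement. The forecaster pictured the transition state at roughly the midpoint of the forming bonds, and it concluded that the transition state would be central.

Along the path the bonds change in one stage. The transition state on this path is the exo one, and its reacting atoms form a ring of five. The calculation characterises it by a single imaginary frequency of 443i cm-1.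

How long are the forming bonds there? The optimised structure has a C1-C9 distance of 2.11 Å at the transition state. The forecast of 2.25 Å for C1-C9 proved 0.14 Å too long, which counts as a hit. On the oxygen side of the ring, the same structure shows an O3-C4 distance of 2.07 Å. The forecast of 2.15 Å for O3-C4 proved 0.08 Å too long, which counts as a hit. For comparison, the closed ring has a C1-C9 distance of 1.54 Å at the product end of the path and an O3-C4 distance of 1.43 Å.

How high is the pass, and what does it cost each partner? The level is M06-2X/def2-TZVP//B3LYP-D3(BJ)/def2-SVP in the gas phase, the energies are given in electronic energy and a barrier is counted from the separated molecules, unless something else is named. The frontier orbitals of the separate molecules come in beside the energies, with the HOMO of partner A at -6.0 eV at B3LYP-D3(BJ)/def2-SVP and the LUMO of partner A at -0.6 eV at B3LYP-D3(BJ)/def2-SVP. Partner B has the HOMO of partner B at -7.0 eV at B3LYP-D3(BJ)/def2-SVP and the LUMO of partner B at -0.5 eV at B3LYP-D3(BJ)/def2-SVP. The gap from the HOMO of partner A to the LUMO of partner B at B3LYP-D3(BJ)/def2-SVP, 5.5 eV, is smaller than the gap from the HOMO of partner B to the LUMO of partner A at B3LYP-D3(BJ)/def2-SVP, 6.4 eV. Judged by these gaps, the guess that the alkene would be the electron-rich partner does not hold at this level. Deforming the two molecules is the price of entry to the saddle point, and the electronic distortion energy of partner B at B3LYP-D3(BJ)/def2-SVP in the gas phase, 11.6 kcal/mol, is smaller than that of partner A, 14.6 kcal/mol. Once deformed, the partners attract each other, with an electronic interaction energy of -17.0 kcal/mol between the two distorted partners at the transition state at B3LYP-D3(BJ)/def2-SVP in the gas phase. The 14.6 kcal/mol of electronic energy to distort partner A, the 11.6 kcal/mol of electronic energy to distort partner B and the electronic interaction energy of -17.0 kcal/mol between them add up to the barrier of 9.2 kcal/mol in electronic energy above the separated molecules at B3LYP-D3(BJ)/def2-SVP in the gas phase. The convention stated above then gives a 14.9 kcal/mol barrier in electronic energy above the separated molecules at M06-2X/def2-TZVP//B3LYP-D3(BJ)/def2-SVP in the gas phase. The blind forecast of 14.0 kcal/mol for the barrier in electronic energy above the separated molecules at M06-2X/def2-TZVP//B3LYP-D3(BJ)/def2-SVP in the gas phase proved 0.9 kcal/mol too low, which counts as a hit. The far side of the pass ends at the ring, with a reaction energy of -33.1 kcal/mol in electronic energy between the separate, relaxed molecules of the two sides at M06-2X/def2-TZVP//B3LYP-D3(BJ)/def2-SVP in the gas phase.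

How far have the bonds come at the saddle point? For this question, charges are IAO charges and bond orders are Wiberg bond orders in the IAO basis, at B3LYP-D3(BJ)/def2-SVP. The two forming bonds show a bond order of 0.43 for C1-C9 at the transition state and a bond order of 0.40 for O3-C4. The bonds of the starting molecules stand at a bond order of 1.35 for C1-N7, a bond order of 1.46 for C9-C4 and a bond order of 1.21 for N7-O3. As for progress, C1-C9 has covered 44% of the way to its product bond order, and O3-C4 has covered 41% of the way to its product bond order. C1-C9 and O3-C4 are about equally far along at the transition state. Over the pair, the two forming bonds have made 43% of their change in bond order on average at the transition state. The blind forecast that the transition state would be central holds: the transition state is central.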